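`Clc1ccc(-c2cn[c:4]([N:1]=[N+:9]=[N-:2])[n:7]c2)cc1`

The azide group sits on C4 of a pyrimidine ring, and C4 has a ring nitrogen on each side: N7 on one side, an unlabelled nitrogen on the other. The ring carbon across from C4 carries a chlorophenyl group, which takes no part in the bond changes drawn here. Going outward from the ring, the azide runs N1, N9, N2. N1 is bonded to C4, N9 is the middle nitrogen with the formal plus charge, and N2 is the end nitrogen with the formal minus charge. As drawn on the left, N2 has no bond to the ring, and N7 has just its two ring bonds, one of them to C4.

The step as drawn is `Clc1ccc(-c2cn[c:4]([N:1]=[N+:9]=[N-:2])[n:7]c2)cc1>>Clc1ccc(-c2cn[c:4]3[n:1][n:9][n:2][n:7]3c2)cc1`.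

Follow the labels across the arrow. The end of the azide chain is now tied to the ring nitrogen next to C4: N7-N2 forms. N7 was already bonded to C4, so the chain C4, N1, N9, N2, N7 closes on itself. Nothing enters and nothing leaves, and no bond is broken outright, so both sides hold the same atoms and this is a ring closure within one molecule. The product has a five-membered ring of one carbon and four nitrogens, fused to the six-membered ring of the starting pyrimidine. The plus and minus marks of the azide are gone from the product as drawn, and the chlorophenyl group stays where it was.

Each number in a solvent rests on single points at the gas-phase geometries, in electronic energy at B3LYP-D3(BJ)/def2-SVP, and is set against the gas phase; the barrier is counted from the minimum at the reactant end of the path; up to 0.5 kcal/mol counts as about the same. In the calculation, this ring closure has a barrier of 25.0 kcal/mol in the gas phase. In acetonitrile the conductor-like model lowers the barrier by 2.2 kcal/mol and SMD lowers it by 3.1 kcal/mol. In toluene the conductor-like model lowers the barrier by 1.1 kcal/mol and SMD lowers it by 1.7 kcal/mol. Of the two solvents in the conductor-like model, acetonitrile gives the lower barrier, by 1.1 kcal/mol. Charges are IAO charges. The labelled atoms are C4, the ring carbon that bears the azide, then N1, N9 and N2, the three azide nitrogens, and N7, the ring nitrogen next to C4; at these atoms N7-N2 forms, C4-N1 gains double-bond character and N9-N2 loses bond order. At the transition state the labelled atoms bear 0.39 e less charge, signs aside, than at the reactant end of the path. Of every 100 steps computed alike whose labelled atoms bear over 0.10 e less charge, signs aside, at the transition state, acetonitrile in the conductor-like model lowers the barrier in 31, leaves it about the same in 36 and raises it in 33: this step is one of the 31 with the lower barrier; in SMD acetonitrile lowers this step's barrier.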